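You have three drawn bonds to track in `COC[C@H:9]([F:1])[CH2:6][SiH2:7]C>>COC[CH:9]=[CH2:6].C[SiH2:7][F:1]`: Si7-F1 forms, and Si7-C6 and C9-F1 break. Now read the left side with care. C9 carries the fluorine, C6 carries the silicon, and these two carbons are neighbours. So the fluorine has to pass from C9 to Si7, and the silicon has to leave C6. What remains on the right? The methyl silyl fluoride `C[SiH2]F` and the ether `[CH2:6]=[CH:9]COC`, in which C6-C9 rises to a double bond. As drawn, from left to right, this step is a four-centre beta-elimination of a 2-substituted ethylsilane.

The saddle point and the minima on both sides were optimised at B3LYP-D3(BJ)/def2-SVP, and every other level you meet today is a single point on those structures. So what do you want to ask? How high is the barrier? What is the reaction energy? And how far do these numbers differ from level to level?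

The setting, unless another is named: electronic energy, B3LYP-D3(BJ)/def2-SVP, the gas phase, with a barrier measured from the reactant at its lowest located minimum. How high, then? The calculation gives a barrier that comes to 39.7 kcal/mol above the reactant at its lowest located minimum, in electronic energy at B3LYP-D3(BJ)/def2-SVP in the gas phase. And the two sides? For them you have a -6.9 kcal/mol reaction energy between the separate, relaxed molecules of the two sides, in electronic energy at B3LYP-D3(BJ)/def2-SVP in the gas phase.

Now turn to the single points. The first gives a barrier that comes to 35.7 kcal/mol above the reactant at its lowest located minimum, in electronic energy at B3LYP/6-31G(d)//B3LYP-D3(BJ)/def2-SVP in the gas phase. Set against B3LYP-D3(BJ)/def2-SVP, B3LYP/6-31G(d)//B3LYP-D3(BJ)/def2-SVP lowers the barrier, counted from the reactant at its lowest located minimum, by 4.0 kcal/mol; both barriers are in electronic energy in the gas phase. Its energy for the two sides is a -15.3 kcal/mol reaction energy between the separate, relaxed molecules of the two sides, in electronic energy at B3LYP/6-31G(d)//B3LYP-D3(BJ)/def2-SVP in the gas phase.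

Keep that basis set and change the functional. What comes out? You get a barrier that comes to 41.7 kcal/mol above the reactant at its lowest located minimum, in electronic energy at M06-2X/6-31G(d)//B3LYP-D3(BJ)/def2-SVP in the gas phase. Set against B3LYP-D3(BJ)/def2-SVP, M06-2X/6-31G(d)//B3LYP-D3(BJ)/def2-SVP raises the barrier, counted from the reactant at its lowest located minimum, by 2.0 kcal/mol; both barriers are in electronic energy in the gas phase. For the two sides, write down a -7.6 kcal/mol reaction energy between the separate, relaxed molecules of the two sides, in electronic energy at M06-2X/6-31G(d)//B3LYP-D3(BJ)/def2-SVP in the gas phase.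

Then keep that functional and change the basis set. Here the saddle point stands at a barrier that comes to 43.4 kcal/mol above the reactant at its lowest located minimum, in electronic energy at M06-2X/6-311+G(d,p)//B3LYP-D3(BJ)/def2-SVP in the gas phase. Set against B3LYP-D3(BJ)/def2-SVP, M06-2X/6-311+G(d,p)//B3LYP-D3(BJ)/def2-SVP raises the barrier, counted from the reactant at its lowest located minimum, by 3.7 kcal/mol; both barriers are in electronic energy in the gas phase. The reaction side of the ledger shows a -8.0 kcal/mol reaction energy between the separate, relaxed molecules of the two sides, in electronic energy at M06-2X/6-311+G(d,p)//B3LYP-D3(BJ)/def2-SVP in the gas phase.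

Two levels remain, and they share a basis set. The first of them gives you a barrier that comes to 40.1 kcal/mol above the reactant at its lowest located minimum, in electronic energy at ωB97X-D/def2-TZVP//B3LYP-D3(BJ)/def2-SVP in the gas phase. Set against B3LYP-D3(BJ)/def2-SVP, ωB97X-D/def2-TZVP//B3LYP-D3(BJ)/def2-SVP moves the barrier, counted from the reactant at its lowest located minimum, by 0.4 kcal/mol: the two values count as about the same; both barriers are in electronic energy in the gas phase. Its figure for the two sides is a -12.6 kcal/mol reaction energy between the separate, relaxed molecules of the two sides, in electronic energy at ωB97X-D/def2-TZVP//B3LYP-D3(BJ)/def2-SVP in the gas phase.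

And the last one? Note down a barrier that comes to 37.5 kcal/mol above the reactant at its lowest located minimum, in electronic energy at ωB97M-V/def2-TZVP//B3LYP-D3(BJ)/def2-SVP in the gas phase, and beside it a -13.1 kcal/mol reaction energy between the separate, relaxed molecules of the two sides, in electronic energy at ωB97M-V/def2-TZVP//B3LYP-D3(BJ)/def2-SVP in the gas phase. Set against B3LYP-D3(BJ)/def2-SVP, ωB97M-V/def2-TZVP//B3LYP-D3(BJ)/def2-SVP lowers the barrier, counted from the reactant at its lowest located minimum, by 2.2 kcal/mol; both barriers are in electronic energy in the gas phase.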